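In the step `C[C:5](C)=[CH:1][CH2:2][O:3][S@:7](=O)C1CC1>>C[C:5](C)([CH:1]=[CH2:2])[S:7](=O)(C1CC1)=[O:3]`, two methyl groups sit on the alkene carbon C5, one hydrogen on its partner C1, and two hydrogens on C2, which carries O3. S7 carries O3, another oxygen atom through a double bond, and a cyclopropyl ring, and its configuration is defined as drawn. As drawn, from left to right, this step is a [2,3] rearrangement of an allyl sulfinate to an allyl sulfone. The reactant has a double bond between C5 and C1 and single bonds from C1 to C2, from C2 to O3 and from O3 to S7, while C5 and S7 stand unbonded at the two ends of this chain. The C2-O3 bond breaks and the C5-S7 bond forms. C5-C1 drops to a single bond, C1-C2 rises to a double bond, and O3-S7 rises to a double bond. At the saddle point the reacting atoms C5, C1, C2, O3 and S7 form a ring of five atoms. In the product, C5 bears a vinyl group made up of C1 and C2 and is bonded to S7, which now bears two doubly bonded oxygen atoms. On geometries from B3LYP-D3(BJ)/def2-SVP throughout: electronic energies in the gas phase, with barriers from the reactant at its lowest located minimum. From B3LYP/def2-SVP to B3LYP-D3(BJ)/def2-SVP this step's barrier goes from 35.3 kcal/mol to 32.1 kcal/mol: by -3.2 kcal/mol. Of its class 98 steps are computed alike: for them that move has a median of -1.2 kcal/mol, and eight of ten lie between -2.2 kcal/mol and +0.3 kcal/mol: this step lies under the lower end of that span. The allowance is larger than the size of the class's median move, -1.2 kcal/mol, and carries more weight; on a next step computed alike the B3LYP/def2-SVP barrier and the class's median together estimate the barrier that B3LYP-D3(BJ)/def2-SVP would give, allowance 1.5 kcal/mol: it held in eight of ten or more of these steps. By themselves this step's two barriers differ by 3.2 kcal/mol; the median puts the sum at 34.1 kcal/mol, a distance of 2.0 kcal/mol: outside the allowance. The 98 steps counted include this step.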